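`COC(=O)[N:8]=[N+:9]=[N-:6].CCO[CH:4]=[C:5](C)C`

Two bonds have to be made, N8-C5 and N6-C4, and none has to be broken outright, in this step: `COC(=O)[N:8]=[N+:9]=[N-:6].CCO[CH:4]=[C:5](C)C>>CCO[C@H:4]1[N:6]=[N:9][N:8](C(=O)OC)[C:5]1(C)C`. The step drawn here, read from left to right, is a 1,3-dipolar cycloaddition of an azide to an alkene. Start with the azide. N8 carries the ester group, N9 stands in the middle of the nitrogen chain with a formal plus charge, and N6 stands at the end of the chain with a formal minus charge. In the other reactant, C4 carries the ethoxy group and one hydrogen, and C5 carries two methyl groups; C4 and C5 are joined by a double bond. Follow the labels across the arrow and a ring of five atoms appears: C4, N6, N9, N8, C5. So the carbon with the ethoxy group ends up on the terminal nitrogen N6, and the carbon with the two methyl groups ends up on N8, the nitrogen with the ester group. N8-N9 drops to a single bond. C5-C4 drops to a single bond. In the drawn ring N6 and N9 share a double bond, and no formal charge is left. The substituents stay where they were: the ester group on N8, the ethoxy group on C4, the methyl groups on C5.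

Two conventions hold for the numbers from here on: unless something else is named, an energy here is an electronic energy at B3LYP-D3(BJ)/def2-SVP in the gas phase and a barrier is counted from the complex of the two partners, and the bond orders are of Wiberg's kind, in the IAO basis. Take the pairs N8 with C5 and N6 with C4: 26% into the stretch of the path in which the bonds change, the electronic energy at B3LYP-D3(BJ)/def2-SVP in the gas phase stands at 21.6 kcal/mol above the complex of the two partners; N8-C5 is 2.33 Å long (bond order 0.16), N6-C4 is 2.36 Å long (0.20). Where, on the way to N8-C5 and N6-C4, does the transition state lie? 40% of the stretch of the path in which the bonds change lies before the transition state. How far have the changes at N8-C5 and N6-C4 come there? Judged by how far the bond changes have come at the transition state, 31% on average (under 40% early, over 60% late), the transition state is early; the per cent of the stretch says where it lies on the way, which is another measure. How high does the transition state for making N8-C5 and N6-C4 stand? The calculation gives a barrier of 22.8 kcal/mol in electronic energy above the complex of the two partners at B3LYP-D3(BJ)/def2-SVP in the gas phase. Right beside it stands a barrier of 28.0 kcal/mol in electronic energy above the complex of the two partners at ωB97M-V/def2-TZVP//B3LYP-D3(BJ)/def2-SVP in the gas phase. For N8-C5 and N6-C4, along the path the bonds change in one stage. Now look again at N8 with C5 and N6 with C4: 50% into the stretch of the path in which the bonds change, the electronic energy at B3LYP-D3(BJ)/def2-SVP in the gas phase stands at 21.8 kcal/mol above the complex of the two partners; N8-C5 is 2.12 Å long (bond order 0.36), N6-C4 is 2.06 Å long (0.46). From the point at 50% of that stretch the energy has 41.6 kcal/mol yet to fall to the minimum at the product end of the path. For the whole step, the calculation finds a reaction energy that comes to -19.8 kcal/mol in electronic energy between the minima at the two ends of the path at B3LYP-D3(BJ)/def2-SVP in the gas phase.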